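Groups on the reacting atoms come straight off this drawing: `C[C:6]([CH3:2])=[CH:7][C-:4](C)[N+:8]#[C:3]c1ccncc1>>C[C:6](=[CH2:2])/[CH:7]=[C:4](C)\[N:8]=[CH:3]\c1ccncc1`. The step drawn here, read from left to right, is a [1,6] shift of hydrogen from a methyl group, cis to the dipole on the far carbon of the vinyl group, to the nitrile carbon of a C-vinyl nitrile ylide, giving a 2-azatriene. The left side is the ylide, an open chain with formal charges on neighbouring atoms. C2 is a methyl carbon on C6, and C6 carries another methyl group as well as its double bond to C7. C7 bears one hydrogen and links to C4. C4 holds the formal negative charge and a methyl group, and it is bonded to N8, which holds the formal positive charge. N8 has a triple bond to C3. C3 has no hydrogen on this side and bears a pyridine ring, joined through the ring carbon opposite the ring nitrogen. The right side is the azatriene, which has no formal charges: a chain of three double bonds, each separated from the next by a single bond, with nitrogen as one chain atom. H2 passes from C2 to C3, so C3-H2 is the new bond and C2-H2 is lost. C2 ends as a methylene end, and C2-C6 rises to a double bond. C6-C7 drops to a single bond, and C7-C4 rises to a double bond. C3 now carries the former H2 along with the pyridine ring and has a double bond to N8. The two levels differ in how the energy is computed, not in the structures: the geometries are those of B3LYP-D3(BJ)/def2-SVP; electronic energies in the gas phase are used throughout; a reaction energy is the difference between the reactant and the product, each at its lowest located minimum. This step's reaction energy is -25.1 kcal/mol at B3LYP-D3(BJ)/def2-SVP and -28.0 kcal/mol at ωB97M-V/def2-TZVP: a shift of -2.9 kcal/mol. Over 166 counted steps of this class, the same change of level shifts the reaction energy by -4.0 kcal/mol in the median, by -5.5 kcal/mol to -2.6 kcal/mol in eight of ten; this step, not one of those counted, lies inside that span. For a further step in this class, its reaction energy at B3LYP-D3(BJ)/def2-SVP less 4.0 kcal/mol stands for the one at ωB97M-V/def2-TZVP; 1.5 kcal/mol is the margin, as far as that span reaches from the median; such a margin covers the move from one level to the other and says nothing of the error left at the second. Worked on this step, -25.1 kcal/mol less 4.0 kcal/mol makes -29.1 kcal/mol, where ωB97M-V/def2-TZVP gives -28.0 kcal/mol, a gap of 1.1 kcal/mol, inside the margin; without the median shift the two values lie 2.9 kcal/mol apart.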